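I start at the reactant end of the path, with `C/N=C/[N-][N+]#CC(C)C`, and I read it the way I read any drawing on my desk, atom by atom. The whole change as drawn is `CC(C)[C:4]#[N+:6][N-:7]/[CH:2]=[N:5]/C>>CC(C)[c:4]1[n:5](C)[cH:2][n:7][n:6]1`. As drawn, from left to right, this step is a ring closure of an N-imidoyl nitrile imine to a 4H-1,2,4-triazole.

The reactant is an open chain. An isopropyl group is on C4, and C4 has a triple bond to N6. N6 bears a formal positive charge and is joined to N7, which bears a formal negative charge. N7 is joined to C2, C2 carries one hydrogen, and C2 has a double bond to N5. N5 carries a methyl group, and the chain stops there. So the row of atoms runs C4, N6, N7, C2, N5.

The product `CC(C)[c:4]1[n:6][n:7][cH:2][n:5]1C` is a ring of five atoms made of that same row, with its two ends joined. Nothing leaves and nothing comes in: the isopropyl group stays on C4, the methyl group stays on N5, and the hydrogen stays on C2. One new bond forms, C4-N5, and it closes the ring. No bond breaks. In the ring as drawn with localised bonds, C2-N5 drops to a single bond, N7-C2 rises to a double bond and C4-N6 drops to a double bond, and the two formal charges are gone.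

That much comes from the drawings alone. Everything about energy needs a calculation. For that, what follows is electronic energy at B3LYP-D3(BJ)/def2-SVP in the gas phase, with each barrier counted from the minimum at the reactant end of the path, wherever nothing else is named. Where bonds are discussed, by bond order is meant the Wiberg bond order in the IAO basis, by charge the IAO charge.

Where does the transition state lie? The transition state lies at 13% of the stretch of the path in which the bonds change. The atoms to look at there are C4 and N5, and in the calculation at 13% of the stretch of the path in which the bonds change, the electronic energy at B3LYP-D3(BJ)/def2-SVP in the gas phase is 5.4 kcal/mol above the minimum at the reactant end of the path, with C4-N5 at 2.48 Å (bond order 0.18).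

How high is the climb? The calculation gives a barrier of 5.4 kcal/mol in electronic energy above the minimum at the reactant end of the path at B3LYP-D3(BJ)/def2-SVP in the gas phase, with a barrier of 3.5 kcal/mol in electronic energy above the minimum at the reactant end of the path at ωB97M-V/def2-TZVP//B3LYP-D3(BJ)/def2-SVP in the gas phase beside it.

How far has the bond change come at that saddle point? Judged by how far the bond change has come at the transition state, 10% (under 40% early, over 60% late), the transition state is early; the per cent of the stretch says where it lies on the way, which is another measure. The path has a single stage.

Where on the path does C4-N5 reach the middle of its change? C4-N5 has made half of its change by 56% of the stretch of the path in which the bonds change. Back at C4 and N5, the computed path says that at 77% of the stretch of the path in which the bonds change, the electronic energy at B3LYP-D3(BJ)/def2-SVP in the gas phase is 20.7 kcal/mol below the minimum at the reactant end of the path, with C4-N5 at 1.71 Å (bond order 0.91).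

At 77% of that stretch the path is not yet at its end: the energy there lies 32.0 kcal/mol above the minimum at the product end of the path. The step has a -52.7 kcal/mol reaction energy in electronic energy between the minima at the two ends of the path at B3LYP-D3(BJ)/def2-SVP in the gas phase. B3LYP-D3(BJ)/def2-SVP puts this step's reaction energy too high: on the same geometries ωB97M-V/def2-TZVP gives -59.9 kcal/mol.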